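Let us start with the bonds. In `C#CC[CH2:5][NH:4][CH:1]=O` you have to break C5-H5 and C1-N4, and you have to form C1-H5. Look at where these atoms sit. C5 is the methylene carbon next to nitrogen, N4 is the nitrogen of the formamide group, and C1 is the formyl carbon that N4 carries. H5 leaves C5 and ends on C1, while C1 parts from N4. What is left behind? N4 and C5 stay joined, and N4-C5 rises to a double bond, so one product is the imine `[H]/N=C\CC#C`. The other product is `C=O`, made of the old formyl group and the hydrogen it has picked up. The propargyl end of the chain is drawn the same on both sides of the arrow.

How do the reacting atoms arrange themselves at the saddle point? C1, N4, C5 and H5 form a ring of four atoms there. The saddle point and the minima on either side of it were optimised at B3LYP-D3(BJ)/def2-SVP in the gas phase, and the other two levels are single points on those structures.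

That leaves you with questions. How high is the climb to this four-membered ring of reacting atoms? What does each level make of the barrier, and what of the reaction energy?

You need a convention before any energy is named: unless something else is named, an energy here is an electronic energy at B3LYP-D3(BJ)/def2-SVP in the gas phase, and a barrier is counted from the minimum at the reactant end of the path.

Now the barriers, level by level: keeping the structures of the saddle point and of the minima on both sides as B3LYP-D3(BJ)/def2-SVP gave them, the barrier in electronic energy above the minimum at the reactant end of the path in the gas phase is 88.7 kcal/mol at B3LYP-D3(BJ)/def2-SVP, 91.0 kcal/mol at M06-2X/def2-TZVP and 89.9 kcal/mol at ωB97M-V/def2-TZVP.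

Next, the energy between the two ends of the path. At the geometry's own level the step has a 39.8 kcal/mol reaction energy in electronic energy between the minima at the two ends of the path at B3LYP-D3(BJ)/def2-SVP in the gas phase. The single points then yield a 38.4 kcal/mol reaction energy in electronic energy between the minima at the two ends of the path at M06-2X/def2-TZVP//B3LYP-D3(BJ)/def2-SVP in the gas phase. For the third level you get a 37.6 kcal/mol reaction energy in electronic energy between the minima at the two ends of the path at ωB97M-V/def2-TZVP//B3LYP-D3(BJ)/def2-SVP in the gas phase.

How large are the shifts in the barrier against the level of the geometry? Take the levels in the same order: set against B3LYP-D3(BJ)/def2-SVP, M06-2X/def2-TZVP//B3LYP-D3(BJ)/def2-SVP raises the barrier, counted from the minimum at the reactant end of the path, by 2.4 kcal/mol, both in electronic energy in the gas phase. And then, set against B3LYP-D3(BJ)/def2-SVP, ωB97M-V/def2-TZVP//B3LYP-D3(BJ)/def2-SVP raises the barrier, counted from the minimum at the reactant end of the path, by 1.3 kcal/mol, both in electronic energy in the gas phase.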